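`CCCn1cc([C:7](C2C(C)(C)C2(C)C)=[O:5])c2ccccc21.[IrH+:4]<-1<-2<-3<-4<-5(<-[cH-]6[cH]5[cH]4[cH]2[cH]63)[N:2](S(=O)(=O)C)CC[NH2:3]1`

The organic partner is a ketone: its carbonyl carbon C7, double-bonded to O5, is bonded to a tetramethylcyclopropyl ring and to an indole ring, which bears a propyl group on its nitrogen. Its partner is an iridium hydride complex, and the step reads `CCCn1cc([C:7](C2C(C)(C)C2(C)C)=[O:5])c2ccccc21.[IrH+:4]<-1<-2<-3<-4<-5(<-[cH-]6[cH]5[cH]4[cH]2[cH]63)[N:2](S(=O)(=O)C)CC[NH2:3]1>>CCCn1cc([C@@H:7](C2C(C)(C)C2(C)C)[OH:5])c2ccccc21.[Ir+:4]<-1<-2<-3<-45([N:2](CC[NH:3]5)S(=O)(=O)C)<-[cH]5[cH]1[cH-]2[cH]4[cH]53`. In the starting complex Ir4 carries cyclopentadienyl and a mesylated ethylenediamine. Within that ligand, N2 is the nitrogen bearing the sulfonyl group and is bonded straight to the metal, whereas N3 carries H3 and a further hydrogen and lends electrons to Ir4. The source of both geometries and energies is the neural network potential OrbMol v2. The change centres on the carbonyl group and the hydrogens held by the complex: as drawn, C7-H4 and O5-H3 form, and Ir4-H4 and N3-H3 break. As drawn, the step is a transfer of two hydrogens, one from iridium and one from nitrogen, to a carbonyl group. The end drawing holds an alcohol, with C7 now a stereocentre bearing O5, the former H4 and both ring groups, and an iridium complex in which N3 keeps its further hydrogen and is joined to Ir4 by an ordinary bond.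

The drawing leaves several matters open. Do the partners part once the hydrogens have crossed? The two molecules lie together as a single complex at the start and at the end. What charge does the complex carry? The charges drawn on the metal and on its ring cancel, and the complex is neutral. On which side of the carbonyl group does the metal stand? The aromatic ring on C7 points away from the ring ligand of Ir4, and the opposite arrangement was not computed. Do the hydrogens cross at one moment, or does one lead? The hydride still bridges metal and carbon at the transition state, nearer to carbon, while the proton is on the move.

The bonds being broken give the first part of the shape. In the starting form Ir4-H4 is 1.59 Å, at the top of the barrier 1.82 Å. N3-H3 is 1.02 Å in the starting form and 1.25 Å at the top of the barrier. The bonds being made follow. C7-H4 is 1.25 Å at the top of the barrier and 1.10 Å in the final form. O5-H3 is 0.97 Å in the final form. The saddle-point length of O5-H3 is left out, as the method fixes it less well. The carbonyl link passes from ketone to alcohol: O5-C7 reads 1.33 Å at the top of the barrier, against 1.23 Å in the starting form and 1.42 Å in the final form. The nitrogens answer at the metal. In the starting form Ir4-N3 is 2.14 Å, at the top of the barrier 2.08 Å, in the final form 1.93 Å. Ir4-N2 moves from 2.11 Å through 2.07 Å at the top of the barrier to 2.02 Å. The line of transfer is given by one angle: the angle N3-H3-O5 is 164° at the top of the barrier.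

The energies come last. OrbMol v2 was fitted to ωB97M-V/def2-TZVPD, and a small network taught at this level on like steps corrected its electronic energies. Zero-point energy is left out of the electronic energies, while a hydrogen moves in this step. Energies are gas-phase electronic energy, measured from the starting form. The step demands a climb of 27.5 kcal/mol to the saddle point. The start is one located arrangement of the partners, in one conformer, which need not be the lowest. Overall, the end lies 16.1 kcal/mol above the start.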